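How high is the climb from the two molecules drawn below to the five-membered ring that they make?

The step as drawn is `C[C:2](C)=[S+:8][O-:4].COC(=O)OC[C:7]#[CH:1]>>COC(=O)OC[C:7]1=[CH:1][O:4][S:8][C:2]1(C)C`. As drawn, from left to right, this step is a 1,3-dipolar cycloaddition of a sulfine (a thiocarbonyl oxide) to an alkyne. Partner A is `C[C:2](C)=[S+:8][O-:4]`, which bears C2, O4 and S8, and partner B is `[CH:1]#[C:7]COC(=O)OC`, which bears C1 and C7.

Which bonds have to change? Two bonds form, C2-C7 and O4-C1. C2-S8 drops to a single bond, and the triple bond between C7 and C1 is drawn as a double bond in the product. The ring then runs through C7, C1, O4, S8 and C2.

What sits on the reacting atoms? C2 bears two methyl groups and is bonded to S8, which also holds O4. C7 bears the methylene group that carries the methyl carbonate, and C1 bears one hydrogen.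

How far apart are the reacting ends at the saddle point? The optimised structure has lengths of 2.34 Å for C2-C7 and 2.02 Å for O4-C1 at the transition state, and the reacting atoms form a ring of five atoms there. For comparison, the finished ring has a C2-C7 distance of 1.53 Å at the product end of the path and an O4-C1 distance of 1.35 Å.

Has one new bond come further than the other, and where between reactant and product does the saddle point lie? The charges are IAO charges and the bond orders are of Wiberg's kind, in the IAO basis. C2-C7 has covered 30% of the way to its product bond order at the transition state, and O4-C1 has covered 32% of the way to its product bond order. O4-C1 and C2-C7 are about equally far along at the transition state. This is an early transition state, and along the path the bonds change in one stage.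

And the bonds already present in each partner? In the calculation, the saddle point carries a bond order of 2.45 for C7-C1 at the transition state, a bond order of 1.32 for C2-S8 and a bond order of 1.12 for S8-O4.

Which partner gives electrons as the two meet? At the saddle point, partner A has given up 0.03 e of charge at the transition state, and partner B has taken up 0.03 e of charge at the transition state. What follows is electronic energy at B3LYP-D3(BJ)/def2-SVP in the gas phase, with each barrier counted from the separated molecules, wherever nothing else is named. For the separate molecules, the gap from the HOMO of partner B to the LUMO of partner A, 5.9 eV, is smaller than the gap from the HOMO of partner A to the LUMO of partner B, 6.7 eV.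

What does it cost to bend each partner into its shape at the saddle point? The electronic distortion energy of partner A at B3LYP-D3(BJ)/def2-SVP in the gas phase, 14.4 kcal/mol, is larger than that of partner B, 11.4 kcal/mol. Set against this cost is an electronic interaction energy of -13.7 kcal/mol between the two distorted partners at the transition state at B3LYP-D3(BJ)/def2-SVP in the gas phase.

So how high is the climb? The calculation gives a 12.0 kcal/mol barrier at B3LYP-D3(BJ)/def2-SVP in the gas phase, in electronic energy, above the separated molecules.

Where does the step end? The computed path closes with a reaction energy of -63.5 kcal/mol at B3LYP-D3(BJ)/def2-SVP in the gas phase, in electronic energy, between the separate, relaxed molecules of the two sides. A basis as small as def2-SVP describes oxidised sulfur poorly. On the same geometries the more reliable ωB97M-V/def2-TZVP gives this step a barrier of 22.6 kcal/mol and a reaction energy of -51.1 kcal/mol.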